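In the five-membered ring of `CC[c:1]1[n:3][n:9](CC)[c:8](=O)[o:7]1`, an ethyl group stands on C1 and a second ethyl group on N9, while C8 carries an exocyclic carbonyl oxygen. O7 links C1 to C8, and N3, which bears no substituent, links C1 to N9. C8 is bonded to three heteroatoms: N9, O7 and the carbonyl oxygen. The step as drawn is `CC[c:1]1[n:3][n:9](CC)[c:8](=O)[o:7]1>>CC[C:1]#[N+:3][N-:9]CC.O=[C:8]=[O:7]`. The step drawn here, read from left to right, is a loss of carbon dioxide from a 1,3,4-oxadiazol-2(3H)-one to a nitrile imine. Two ring bonds break, C1-O7 and N9-C8, and these are the two bonds that tie the unit of C8 and O7 to the rest of the ring. That unit leaves as `O=[C:8]=[O:7]`, in which C8-O7 rises to a double bond beside the double bond from C8 to the former carbonyl oxygen. The open-chain product `CC[C:1]#[N+:3][N-:9]CC` has a triple bond between C1 and N3, with the ethyl group as the one other substituent on C1. N3 carries a formal positive charge, and N9, bonded to N3 and to its ethyl group, carries a formal negative charge. Geometries from B3LYP-D3(BJ)/def2-SVP; on them electronic energies in the gas phase, barriers from the reactant at its lowest located minimum. 54.3 kcal/mol at B3LYP/def2-SVP, 54.0 kcal/mol at B3LYP-D3(BJ)/def2-SVP: this step's barrier moves by -0.3 kcal/mol between the two. Of its class 92 steps are computed alike: for them that move has a median of +0.1 kcal/mol, and eight of ten lie between -0.2 kcal/mol and +0.2 kcal/mol: this step lies under the lower end of that span. The class's median move is small, +0.1 kcal/mol, so it is the allowance that counts; for a next step computed alike expect the barrier at B3LYP-D3(BJ)/def2-SVP within 0.3 kcal/mol of its barrier at B3LYP/def2-SVP plus the class's median: eight of ten or more of the counted steps lay inside. Taken as it is, this step's barrier at B3LYP/def2-SVP misses the one at B3LYP-D3(BJ)/def2-SVP by 0.3 kcal/mol; the class's median added gives a sum of 54.4 kcal/mol, 0.4 kcal/mol away: outside the allowance; on this step the median added makes the miss larger, not smaller. This step is not among the 92 steps counted.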